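`CC(=O)/[CH:3]=[N+:6](/C)[O-:4].C[Si](C)(C)[C:2]#[CH:8]`

On the left of the arrow stands a nitrone. Its carbon C3 carries an acetyl group and one hydrogen and is double-bonded to N6; N6 carries a methyl group and O4, and the drawing gives N6 a positive and O4 a negative formal charge. The other molecule is a terminal alkyne: C2 carries a trimethylsilyl group, C8 carries one hydrogen, and C2-C8 is drawn as a triple bond. As drawn, the reaction is `CC(=O)/[CH:3]=[N+:6](/C)[O-:4].C[Si](C)(C)[C:2]#[CH:8]>>CC(=O)[C@H:3]1[N:6](C)[O:4][CH:8]=[C:2]1[Si](C)(C)C`. As drawn, from left to right, this step is a 1,3-dipolar cycloaddition of a nitrone to an alkyne.

Two bonds form, C3-C2 and O4-C8. Each end of the chain of C3, N6 and O4 thus meets one end of the alkyne: the carbon with the acetyl group is joined to the carbon with the trimethylsilyl group, and O4 to the carbon with the hydrogen. A ring of five atoms closes through C3, N6, O4, C8 and C2. In that ring C3-N6 drops to a single bond, and C2-C8 is drawn as a double bond. N6 keeps its methyl group and its bond to O4, and the formal charges on N6 and O4 are gone from the drawing. The acetyl and trimethylsilyl groups stay on C3 and C2.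

The setting, unless another is named: electronic energy, B3LYP-D3(BJ)/def2-SVP, the gas phase, with a barrier measured from the complex of the two partners. Charges are IAO charges and bond orders are Wiberg bond orders in the IAO basis. The path has a single stage. The bonds to watch are C3-C2 and O4-C8. At 1% of the stretch of the path in which the bonds change, the electronic energy at B3LYP-D3(BJ)/def2-SVP in the gas phase is 6.0 kcal/mol above the complex of the two partners, with C3-C2 at 2.73 Å (bond order 0.05), O4-C8 at 2.45 Å (0.07).

Where does the transition state lie on this path? The transition state comes at 44% of the stretch of the path in which the bonds change. How far have the two forming bonds come there? Early or late is judged here by the bond orders: on average the two forming bonds have come 33% of their way at the transition state (early under 40%, late over 60%), which makes it early; the place on the way, in per cent of the stretch, is a second measure. In the calculation the transition state is s-trans: the oxygen of the carbonyl group on C3 lies on the side of its bond to C3 away from the double bond C3-N6.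

How high is the barrier? The calculation gives a 14.9 kcal/mol barrier at B3LYP-D3(BJ)/def2-SVP in the gas phase, in electronic energy, above the complex of the two partners. Beside it stands a 16.9 kcal/mol barrier at ωB97M-V/def2-TZVP//B3LYP-D3(BJ)/def2-SVP in the gas phase, in electronic energy, above the complex of the two partners.

Once more the atoms to look at are C3, C2, O4 and C8. At 50% of the stretch of the path in which the bonds change, the electronic energy at B3LYP-D3(BJ)/def2-SVP in the gas phase is 14.3 kcal/mol above the complex of the two partners, with C3-C2 at 2.19 Å (bond order 0.39), O4-C8 at 1.92 Å (0.47). The point at 50% of that stretch is not the path's end: its energy stands 49.2 kcal/mol above the minimum at the product end of the path. The step has a reaction energy of -34.9 kcal/mol at B3LYP-D3(BJ)/def2-SVP in the gas phase, in electronic energy, between the minima at the two ends of the path.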